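How high is the barrier when this azide meets this alkyne, and what is that number counted from?

Start with the drawing: `CC(C)(C)[N:3]=[N+:2]=[N-:1].CC(=O)[C:5]#[CH:7]>>CC(=O)[c:5]1[n:3](C(C)(C)C)[n:2][n:1][cH:7]1`. The tert-butyl group sits on N3, and the acetyl group sits on C5. C7 carries a hydrogen, and N1 stands at the free end of the azide. The new bonds are N3-C5 and N1-C7. In the product the tert-butyl group and the acetyl group are neighbours on a ring. That drawn ring has five atoms.

As drawn, from left to right, this step is a 1,3-dipolar cycloaddition of an azide to an alkyne.

From these structures the forecaster reasoned that the acetyl group would make the alkyne electron poor. It reasoned that the azide should donate into the alkyne, and that this matching should lower the barrier. The forecaster judged that the tert-butyl group beside the acetyl group should push the barrier back up. The forecaster expected the new nitrogen-carbon bonds and the ring to carry the step downhill. It thought that lost conjugation of the acetyl group and the neighbouring groups in the product should trim that release.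

Now we need a setting for the numbers. The setting, unless another is named: electronic energy, ωB97M-V/def2-TZVP//B3LYP-D3(BJ)/def2-SVP, the gas phase, with a barrier measured from the separated molecules. There the calculation gives a 15.6 kcal/mol barrier at ωB97M-V/def2-TZVP//B3LYP-D3(BJ)/def2-SVP in the gas phase, in electronic energy, above the separated molecules. The blind forecast of 25.0 kcal/mol for the barrier in electronic energy above the separated molecules at ωB97M-V/def2-TZVP//B3LYP-D3(BJ)/def2-SVP in the gas phase lies 9.4 kcal/mol over the calculated value.

Now look at the two partners once they have met. For that pair, the calculation finds a 22.4 kcal/mol barrier at ωB97M-V/def2-TZVP//B3LYP-D3(BJ)/def2-SVP in the gas phase, in electronic energy, above the complex of the two partners. The same question can be put at the level used for the geometries. Counted from the complex of the two partners the barrier in electronic energy at B3LYP-D3(BJ)/def2-SVP in the gas phase is 9.6 kcal/mol higher than counted from the separated molecules. One caution: in a basis of this size each partner borrows the other's basis functions once the two are close, which lowers the complex and the transition state by a few kcal/mol against the separated molecules (basis-set superposition).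

Now keep the structures and change the level of theory. This is the next variable to follow through.

One set of structures, the saddle point and the minima on both sides as optimised at B3LYP-D3(BJ)/def2-SVP, gives a barrier in electronic energy above the separated molecules in the gas phase of 9.0 kcal/mol at B3LYP-D3(BJ)/def2-SVP, 15.8 kcal/mol at B3LYP/6-31G(d), 15.2 kcal/mol at ωB97X-D/6-311+G(d,p), 17.3 kcal/mol at ωB97X-D/def2-TZVP and 15.6 kcal/mol at ωB97M-V/def2-TZVP. Each of these can also be set against the geometry's own level. From B3LYP-D3(BJ)/def2-SVP to B3LYP/6-31G(d)//B3LYP-D3(BJ)/def2-SVP the barrier, counted from the separated molecules, rises by 6.8 kcal/mol; both barriers are in electronic energy in the gas phase. Likewise, from B3LYP-D3(BJ)/def2-SVP to ωB97X-D/6-311+G(d,p)//B3LYP-D3(BJ)/def2-SVP the barrier, counted from the separated molecules, rises by 6.2 kcal/mol; both barriers are in electronic energy in the gas phase. The last pairing has the same form: from B3LYP-D3(BJ)/def2-SVP to ωB97X-D/def2-TZVP//B3LYP-D3(BJ)/def2-SVP the barrier, counted from the separated molecules, rises by 8.3 kcal/mol; both barriers are in electronic energy in the gas phase.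

Last comes the medium. Two continuum models of one solvent go first. At B3LYP-D3(BJ)/def2-SVP, in electronic energy, a conductor-like polarizable continuum model of acetonitrile in place of the gas phase raises the barrier, counted from the separated molecules, by 2.8 kcal/mol, and at B3LYP-D3(BJ)/def2-SVP, in electronic energy, the SMD (solvation model based on density) continuum model of acetonitrile in place of the gas phase raises the barrier, counted from the separated molecules, by 2.1 kcal/mol. The second solvent gets the same treatment. At B3LYP-D3(BJ)/def2-SVP, in electronic energy, a conductor-like polarizable continuum model of toluene in place of the gas phase raises the barrier, counted from the separated molecules, by 1.6 kcal/mol, while at B3LYP-D3(BJ)/def2-SVP, in electronic energy, the SMD (solvation model based on density) continuum model of toluene in place of the gas phase moves the barrier, counted from the separated molecules, by 0.8 kcal/mol: the two values count as about the same.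

That leaves the place where the step leads. The step has a -68.9 kcal/mol reaction energy at ωB97M-V/def2-TZVP//B3LYP-D3(BJ)/def2-SVP in the gas phase, in electronic energy, between the minima at the two ends of the path. The calculation also yields a -67.8 kcal/mol reaction energy at B3LYP-D3(BJ)/def2-SVP in the gas phase, in electronic energy, between the minima at the two ends of the path. It further shows a -75.7 kcal/mol reaction energy at ωB97M-V/def2-TZVP//B3LYP-D3(BJ)/def2-SVP in the gas phase, in electronic energy, between the separate, relaxed molecules of the two sides. As for the overall energy of the step, the blind forecast of -56.0 kcal/mol for the reaction energy in electronic energy between the separate, relaxed molecules of the two sides at ωB97M-V/def2-TZVP//B3LYP-D3(BJ)/def2-SVP in the gas phase lies 19.7 kcal/mol over the calculated value.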